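Which number is the barrier of this step, when one saddle point can be quoted as several?

Start with the drawing, `C/[CH:5]=[CH:6]/[CH:8]=[CH2:9].Fc1cc(F)cc([CH:1]=[O:7])c1>>C[C@H:5]1[CH:6]=[CH:8][CH2:9][C@@H:1](c2cc(F)cc(F)c2)[O:7]1`. C5 carries a methyl group and C9 is a methylene end. C1, the carbonyl carbon double-bonded to O7, carries a phenyl ring with two fluorine atoms.

The step drawn here, read from left to right, is a hetero-Diels-Alder reaction of a diene with a heterodienophile.

C9-C1 forms, C5-O7 forms, and a six-membered ring closes. C1-O7 drops to a single bond, and so do C6-C5 and C9-C8, while C8-C6 rises to a double bond.

From the structures one would expect the carbonyl to be a poor partner for a simple diene. The forecaster reasoned that the strong carbon-oxygen pi bond and its high-lying acceptor orbital would leave a weak interaction with the diene. It reasoned that the two fluorine atoms should lower that orbital somewhat, but their meta positions should keep the gain small. On the overall energy, the forecaster reasoned that two pi bonds would be traded for two sigma bonds. It expected the strong carbonyl pi bond and the lost conjugation of the aldehyde with the ring to count against the step. It expected the net energy release to be clearly smaller than in an all-carbon cycloaddition.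

Now we need a yardstick. The setting, unless another is named: electronic energy, ωB97M-V/def2-TZVP//B3LYP-D3(BJ)/def2-SVP, the gas phase, with a barrier measured from the separated molecules. The calculation gives a 20.6 kcal/mol barrier in electronic energy above the separated molecules at ωB97M-V/def2-TZVP//B3LYP-D3(BJ)/def2-SVP in the gas phase. The blind forecast of 30.0 kcal/mol for the barrier in electronic energy above the separated molecules at ωB97M-V/def2-TZVP//B3LYP-D3(BJ)/def2-SVP in the gas phase was 9.4 kcal/mol too high.

Now ask where the count starts. Let the two partners meet in a complex, and the count can start there: the calculation has a 23.4 kcal/mol barrier in electronic energy above the complex of the two partners at ωB97M-V/def2-TZVP//B3LYP-D3(BJ)/def2-SVP in the gas phase. Counted from the complex of the two partners the barrier in electronic energy at B3LYP-D3(BJ)/def2-SVP in the gas phase is 4.1 kcal/mol higher than counted from the separated molecules. The depth of the complex is no sharp number here: in a double-zeta basis close partners borrow each other's basis functions, and that lowers both the complex and the transition state by a few kcal/mol against the separated molecules.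

Next, keep every geometry and change the method. With the saddle point and the minima on both sides kept as optimised at B3LYP-D3(BJ)/def2-SVP, the barrier in electronic energy above the separated molecules in the gas phase comes to 16.3 kcal/mol at B3LYP-D3(BJ)/def2-SVP, 19.0 kcal/mol at M06-2X/6-311+G(d,p), 20.6 kcal/mol at ωB97X-D/6-311+G(d,p), 22.4 kcal/mol at ωB97X-D/def2-TZVP and 20.6 kcal/mol at ωB97M-V/def2-TZVP. Three comparisons with the method that built the geometries come from that series. In the first, from B3LYP-D3(BJ)/def2-SVP to M06-2X/6-311+G(d,p)//B3LYP-D3(BJ)/def2-SVP the barrier, counted from the separated molecules, rises by 2.7 kcal/mol; both barriers are in electronic energy in the gas phase. In the second, from B3LYP-D3(BJ)/def2-SVP to ωB97X-D/6-311+G(d,p)//B3LYP-D3(BJ)/def2-SVP the barrier, counted from the separated molecules, rises by 4.3 kcal/mol; both barriers are in electronic energy in the gas phase. In the third, from B3LYP-D3(BJ)/def2-SVP to ωB97X-D/def2-TZVP//B3LYP-D3(BJ)/def2-SVP the barrier, counted from the separated molecules, rises by 6.1 kcal/mol; both barriers are in electronic energy in the gas phase.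

Continuum solvent comes last. Toluene has two models here. With the first, going from the gas phase to a conductor-like polarizable continuum model of toluene at B3LYP-D3(BJ)/def2-SVP, in electronic energy, moves the barrier, counted from the separated molecules, by 0.6 kcal/mol: the two values count as about the same. With the second, going from the gas phase to the SMD (solvation model based on density) continuum model of toluene at B3LYP-D3(BJ)/def2-SVP, in electronic energy, raises the barrier, counted from the separated molecules, by 1.1 kcal/mol. Acetonitrile also has two. For the first, going from the gas phase to a conductor-like polarizable continuum model of acetonitrile at B3LYP-D3(BJ)/def2-SVP, in electronic energy, raises the barrier, counted from the separated molecules, by 1.1 kcal/mol. For the second, going from the gas phase to the SMD (solvation model based on density) continuum model of acetonitrile at B3LYP-D3(BJ)/def2-SVP, in electronic energy, raises the barrier, counted from the separated molecules, by 1.1 kcal/mol.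

Finally, look at where the step leads. The path ends with a reaction energy of -18.8 kcal/mol in electronic energy between the minima at the two ends of the path at ωB97M-V/def2-TZVP//B3LYP-D3(BJ)/def2-SVP in the gas phase. The same path carries a reaction energy of -15.0 kcal/mol in electronic energy between the minima at the two ends of the path at B3LYP-D3(BJ)/def2-SVP in the gas phase. The two sides have a reaction energy of -27.0 kcal/mol in electronic energy between the separate, relaxed molecules of the two sides at ωB97M-V/def2-TZVP//B3LYP-D3(BJ)/def2-SVP in the gas phase. The blind forecast of -15.0 kcal/mol for the reaction energy in electronic energy between the separate, relaxed molecules of the two sides at ωB97M-V/def2-TZVP//B3LYP-D3(BJ)/def2-SVP in the gas phase was 12.0 kcal/mol too high.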